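Let us begin with what the two paths share. On the board we have `[CH:4]#[N+:2][CH2-:8]` and `N#CC[CH:3]=[CH2:9]`. The molecule on the left is a row of three heavy atoms: C4 at one end, carrying one hydrogen and triply bonded to N2, then N2 in the middle, then C8, a methylene end. The molecule on the right has a double bond between C3 and C9. C9 is a bare methylene end, and C3 carries a short arm that ends in a cyano group. Each end of the row, C4 and C8, has to meet one carbon of that double bond, and the cyano group stays untouched in both drawings. On either path two bonds form, N2 ends up in the ring, and C9-C3 drops to a single bond. The two products, as drawn, each contain a five-membered ring with a carbon-nitrogen double bond in it.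

The fork lies in which end meets which. Path 1 is `[CH:4]#[N+:2][CH2-:8].N#CC[CH:3]=[CH2:9]>>N#CC[C@@H:3]1[CH2:8][N:2]=[CH:4][CH2:9]1`: C4-C9 forms and C8-C3 forms, and the product is `N#CC[C@H]1CC=NC1`. Path 2 is `[CH:4]#[N+:2][CH2-:8].N#CC[CH:3]=[CH2:9]>>N#CC[C@H:3]1[CH:4]=[N:2][CH2:8][CH2:9]1`: C4-C3 forms and C8-C9 forms, and the product is `N#CC[C@H:3]1[CH:4]=[N:2][CH2:8][CH2:9]1`. On path 1, C3 with its arm ends up bonded to C8, the ring methylene next to nitrogen. On path 2, C3 ends up bonded to C4, the carbon of the ring's double bond.

We need one definition on the board for what comes: by bond order is meant the Wiberg bond order in the IAO basis, by charge the IAO charge, at B3LYP-D3(BJ)/def2-SVP. That leaves us with open questions. How high is the barrier on each path? How far has each new bond come at the saddle point, and do the two new bonds of a path keep pace? How does the charge on the four reacting carbons differ between the two saddle points?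

We take the heights next. Unless the sentence names something else, read every energy as electronic energy at ωB97M-V/def2-TZVP on geometries from B3LYP-D3(BJ)/def2-SVP in the gas phase and every barrier as measured from the separated molecules. For the two paths, the barrier in electronic energy above the separated molecules at ωB97M-V/def2-TZVP//B3LYP-D3(BJ)/def2-SVP in the gas phase on path 1, 5.9 kcal/mol, and that on path 2, 5.0 kcal/mol, are about the same. Written as one gap, the barrier in electronic energy above the separated molecules at ωB97M-V/def2-TZVP//B3LYP-D3(BJ)/def2-SVP in the gas phase of path 2 and that of path 1 lie 0.9 kcal/mol apart, which counts as about the same. At the fork itself, path 2 and path 1 lie too close to name a winner.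

Now let us turn to the saddle points themselves, one question at a time. Where on each path does the saddle point lie? The transition state is early in both paths. Which new bond has come further on path 1, C4-C9 or C8-C3? At the transition state of path 1, C4-C9 and C8-C3 are about equally far along. And on path 2, C8-C9 or C4-C3? At the transition state of path 2, C8-C9 and C4-C3 are about equally far along. Setting the two paths beside each other, the two paths are about the same in the mean share of their change in bond order that the two forming bonds have made and the synchronicity, all at the transition state.

We spend the rest of our time on what differs. Take C4, bonding to C9 on path 1 and to C3 on path 2. The charge on C4 at the transition state of path 1, -0.09 e, is more positive than that at the transition state of path 2, -0.13 e. Now take C8, bonding to C3 on path 1 and to C9 on path 2. The charge on C8 at the transition state of path 1, -0.25 e, is more negative than that at the transition state of path 2, -0.21 e. What do the two carbons of the double bond carry? Path 1 shows C9 with a charge of -0.29 e at the transition state of path 1 and C3 with a charge of -0.18 e. Path 2 has C9 with a charge of -0.32 e at the transition state of path 2 and C3 with a charge of -0.14 e.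

And the products of the two paths? The reaction energy in electronic energy between the separate, relaxed molecules of the two sides at ωB97M-V/def2-TZVP//B3LYP-D3(BJ)/def2-SVP in the gas phase on path 1, -76.9 kcal/mol, and that on path 2, -76.2 kcal/mol, are about the same. Beside the barriers we began with, we write that the barrier in electronic energy above the separated molecules at B3LYP-D3(BJ)/def2-SVP in the gas phase on path 1, 3.2 kcal/mol, and that on path 2, 2.4 kcal/mol, are about the same.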